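The bonds to be made and broken are read from the labelled atoms of this reaction: `COC(=O)[C:7]1=[C:1](C(=O)N(C)C)[N:5](C)[C:10](=[O:6])[C:2]1=[O:8]>>COC(=O)[C:7](/[C:1](C(=O)N(C)C)=[N:5]/C)=[C:2]=[O:8].[C-:10]#[O+:6]`. The step drawn here, read from left to right, is a loss of carbon monoxide from a pyrrole-2,3-dione to an imidoylketene.

Two bonds break, N5-C10 and C10-C2, and no bond forms between atoms that were apart. The reactant is a five-membered ring of C7, C1, N5, C10 and C2, and its one ring double bond is C7-C1. C7 carries the methyl ester group and C1 carries the dimethylamide group. N5 is the ring nitrogen: it carries a methyl group and is joined to C1 and C10. C10 is an amide carbonyl carbon, double-bonded to O6, and it stands between N5 and C2. C2 is a ketone carbonyl carbon, double-bonded to O8, and it stands between C10 and C7. None of the reacting atoms carries a hydrogen.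

Both bonds that break belong to C10, so the ring opens and C10 goes off with O6 as carbon monoxide. In that small molecule C10-O6 rises to a triple bond, with a formal negative charge on C10 and a formal positive charge on O6. The other four ring atoms remain as an open chain in the order C2, C7, C1, N5. C7-C1 drops to a single bond. N5-C1 rises to a double bond, which makes an imine carbon of C1 and an imine nitrogen of N5. C2-C7 rises to a double bond, and C2 now has two neighbours, C7 and O8, each held by a double bond: this is the ketene end of the chain. The methyl ester group, the dimethylamide group and the methyl group stay on C7, C1 and N5.

The geometries come from B3LYP-D3(BJ)/def2-SVP; the barriers, electronic energies in the gas phase, count from the reactant at its lowest located minimum. From M06-2X/def2-TZVP to ωB97M-V/def2-TZVP this step's barrier goes from 40.4 kcal/mol to 40.6 kcal/mol: by +0.2 kcal/mol. That move has a median of +0.1 kcal/mol in its class (84 steps computed alike) and runs from -0.3 kcal/mol to +0.5 kcal/mol in eight of ten: this step lies inside that span. A small median move, +0.1 kcal/mol: on a next step of this class computed alike allow for 0.4 kcal/mol around the barrier at M06-2X/def2-TZVP with the median added: so near the sum came to the barrier at ωB97M-V/def2-TZVP in eight of ten or more of these steps. On this step itself 40.4 kcal/mol with the median added gives 40.5 kcal/mol, 0.1 kcal/mol from the 40.6 kcal/mol at ωB97M-V/def2-TZVP: within that allowance.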